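`Fc1c(F)c(F)c(/[N:6]=[CH:9]/[C:8]2=[C:1]([CH3:3])CCC2)c(F)c1F>>Fc1c(F)c(F)c([NH:6]/[CH:9]=[C:8]2/CCC[C:1]2=[CH2:3])c(F)c1F`

`C1CC(/[N:6]=[CH:9]/[C:8]2=[C:1]([CH3:3])CCC2)C1>>C1CC([NH:6]/[CH:9]=[C:8]2/CCC[C:1]2=[CH2:3])C1`

The pair shown is made of two reactions of a single class: each time, from left to right as drawn, a [1,5] sigmatropic shift of hydrogen from a methyl group, cis to the imine carbon and facing the lone pair of nitrogen, to the nitrogen of a 1-azadiene, giving a dienamine.

The one change between the two structures is the group on N6: the pentafluorophenyl member has a benzene ring carrying five fluorines there, and the cyclobutyl member has a four-membered carbon ring. Each group is joined to N6 through one of its ring carbons.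

The left-hand side of each reaction is built on a five-membered carbon ring with a ring alkene between C1 and C8. C1 carries the methyl carbon C3, and H3 is one of the hydrogens on C3. C8 carries the imine carbon C9, which is tied to N6.

The right-hand side of each reaction is the dienamine. C3 is a methylene end on C1, C9 is an alkene carbon on C8, and N6 is an amine nitrogen bearing the former H3.

The bond changes are the same in both members. H3-N6 is a new bond, and H3-C3 breaks. C3-C1 rises to a double bond, and C8-C9 rises to a double bond. C1-C8 drops to a single bond, and C9-N6 drops to a single bond.

In both members, and on both sides of the arrow, the changed group sits directly on N6, an atom whose bonds change.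

Two reaction energies within 1.0 kcal/mol of each other are too close to call; otherwise the more negative one is named as the lower; for both members the reaction energy is taken between the reactant and the product, each at its lowest located minimum, right-hand side less left-hand side; reactants and products keep the structures optimised at B3LYP-D3(BJ)/def2-SVP, at whichever level their energy is computed; the reaction energies compared are electronic ones, for the gas phase.

At M06-2X/def2-TZVP the reaction energy of the pentafluorophenyl member is 3.6 kcal/mol and that of the cyclobutyl member 7.2 kcal/mol, so that the pentafluorophenyl member lies 3.6 kcal/mol lower.

The pentafluorophenyl member's reaction energy at ωB97M-V/def2-TZVP amounts to 4.8 kcal/mol, the cyclobutyl member's to 7.9 kcal/mol; the difference comes to 3.1 kcal/mol, and the lower value belongs to the pentafluorophenyl member.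

Run the cyclobutyl member's reaction forwards and the pentafluorophenyl member's backwards, on paper: the energy of that exchange is the cyclobutyl member's reaction energy less the pentafluorophenyl member's.

The shifts from M06-2X/def2-TZVP to ωB97M-V/def2-TZVP are +1.2 kcal/mol (the pentafluorophenyl member) and +0.7 kcal/mol (the cyclobutyl member); the difference between the two changes by 0.5 kcal/mol, from +3.6 kcal/mol to +3.1 kcal/mol.

In this class, where 163 pairs of 135 reactions are counted, a pair's difference changes by a median of 0.3 kcal/mol, against 1.0 kcal/mol for a reaction energy alone, both as sizes; in eight pairs out of ten the change is 0.6 kcal/mol or less; ranking is possible at M06-2X/def2-TZVP for 125 pairs: at ωB97M-V/def2-TZVP the ranking comes out the same in 117, opposite in none, too close to call in 8; this pair was itself counted for the class.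

On a further pair from this class, take the difference as it stands at M06-2X/def2-TZVP and use that value at ωB97M-V/def2-TZVP: eight pairs out of ten stay within 0.6 kcal/mol; the lower member stays the lower in 117 of 125 pairs that can be ranked; for a single reaction energy the median shift is 1.0 kcal/mol: at least twice a difference's 0.3 kcal/mol; whether either level is right in itself, these counts do not say.

For this pair the rule is off by 0.5 kcal/mol, a miss within the 0.6 kcal/mol that covers eight pairs in ten; and the pentafluorophenyl member keeps the lower reaction energy from M06-2X/def2-TZVP to ωB97M-V/def2-TZVP.

How often such an estimate holds was counted on some computed cases of the class; for further cases it may hold less often.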